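`CC(C)(C)[C:3]1=[C:1](F)[C:7](=[O:9])[C:4](=[O:6])[O:8]1>>CC(C)(C)[C:3]([C:1](F)=[C:7]=[O:9])=[O:8].[C-:4]#[O+:6]`

`CC(=O)[C:1]1=[C:3](C(C)(C)C)[O:8][C:4](=[O:6])[C:7]1=[O:9]>>CC(=O)[C:1]([C:3](C(C)(C)C)=[O:8])=[C:7]=[O:9].[C-:4]#[O+:6]`

Each of the two reactions drawn here, read from left to right, is a loss of carbon monoxide from a furan-2,3-dione to an alpha-oxoketene.

The single change between the two structures is the group on C1: a fluorine atom in the fluoro member; in the acetyl member, an acetyl group bound through its carbonyl carbon. Each reactant is a five-membered ring of C1, C3, O8, C4 and C7, with O8 as the ring oxygen. C1 and C3 are joined by a ring double bond, C3 carries a tert-butyl group, and C7 and C4 are adjacent carbonyl carbons bearing O9 and O6. In both members two bonds break, O8-C4 and C4-C7, and no bond forms. The ring opens, and C4 leaves with O6 as carbon monoxide. In the remaining fragment O8-C3 rises to a double bond, C1-C3 drops to a single bond and C7-C1 rises to a double bond; in the carbon monoxide C4-O6 rises to a triple bond. The changed group stands on C1, an atom that neither breaking bond touches; C1 is bonded directly to C7, one end of C4-C7. Besides carbon monoxide, each member gives an open chain: C3 is a ketone carbon bearing O8 and the tert-butyl group, and C1, still carrying the changed group, is joined to the ketene unit of C7 and O9.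

For either member a barrier is the height above the reactant at its lowest located minimum; two barriers that lie 1.0 kcal/mol or less apart count as too close to call; the kind of energy and the medium stay the same throughout: electronic energy, in the gas phase; one set of geometries, from B3LYP-D3(BJ)/def2-SVP, serves both levels.

At M06-2X/def2-TZVP the barrier is 33.8 kcal/mol for the fluoro member and 32.2 kcal/mol for the acetyl member: the acetyl member has the lower one, by 1.6 kcal/mol.

At ωB97M-V/def2-TZVP one finds a barrier of 32.5 kcal/mol for the fluoro member and of 31.7 kcal/mol for the acetyl member, a gap of 0.8 kcal/mol: too close to call.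

From M06-2X/def2-TZVP to ωB97M-V/def2-TZVP the fluoro member's barrier moves by -1.3 kcal/mol and the acetyl member's by -0.5 kcal/mol; the gap, the acetyl member's barrier less the fluoro member's, goes from -1.6 kcal/mol to -0.8 kcal/mol: a move of 0.8 kcal/mol.

Among 345 counted pairs that 238 reactions of the class form, by size, the median move is 1.2 kcal/mol for a barrier and 0.2 kcal/mol for a gap, and eight gaps of ten move by 0.6 kcal/mol or less; 196 of the pairs have a gap that is called at M06-2X/def2-TZVP: at ωB97M-V/def2-TZVP the order is kept in 186 of these, turned round in none and too close to call in 10; this pair is among those counted.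

If a further pair of this class is in question, the gap at M06-2X/def2-TZVP stands for the gap at ωB97M-V/def2-TZVP, give or take 0.6 kcal/mol in eight cases of ten; the barriers themselves move at least twice as far: 1.2 kcal/mol in the median against 0.2 kcal/mol; these numbers leave aside how near either level comes to the truth.

The gap of this pair moves by 0.8 kcal/mol, which lies beyond the 0.6 kcal/mol of eight in ten; the pair's order, called at M06-2X/def2-TZVP, comes too close to call at ωB97M-V/def2-TZVP.

How often such an estimate holds was counted on some computed cases of the class; for further cases it may hold less often.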